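The step as drawn is `Clc1ccc([CH:7]=[N+:4]=[N-:1])cc1.COC(=O)C[C:8]#[CH:5]>>COC(=O)C[C:8]1=[CH:5][N:1]=[N:4][C@H:7]1c1ccc(Cl)cc1`. On the left, C7 carries one hydrogen and a chlorophenyl ring, and it is bonded to N4, which in turn is bonded to the terminal N1. In the alkyne, C5 is the end carbon and carries a hydrogen. C8 carries a methylene group, and the methyl ester group sits on that methylene, one atom away from the reacting carbon.

Which atoms are joined on the right? The product is drawn with a ring of five atoms: C7, C8, C5, N1 and N4. Two bonds form, C7-C8 and N1-C5. C7-N4 drops to a single bond, and C8-C5, drawn triple on the left, stands double on the right.

The step drawn here, read from left to right, is a 1,3-dipolar cycloaddition of a diazo compound to an alkyne.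

Where do the structures of the path come from? At the saddle point the reacting atoms form a ring of five atoms, and this saddle point and the minima on both sides were optimised at B3LYP-D3(BJ)/def2-SVP. Every other level named here is a single point on those geometries.

That leaves the energies open. How high is the barrier, and how far does its number differ from level to level? Unless something else is named, barriers are counted from the separated molecules and given in electronic energy, in the gas phase, at B3LYP-D3(BJ)/def2-SVP.

What does a change of level do to this barrier? In the calculation, from B3LYP-D3(BJ)/def2-SVP to M06-2X/6-31G(d)//B3LYP-D3(BJ)/def2-SVP the barrier, counted from the separated molecules, rises by 2.9 kcal/mol; both barriers are in electronic energy in the gas phase. Taking the next level, from B3LYP-D3(BJ)/def2-SVP to ωB97M-V/def2-TZVP//B3LYP-D3(BJ)/def2-SVP the barrier, counted from the separated molecules, rises by 5.0 kcal/mol; both barriers are in electronic energy in the gas phase.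

Which barriers stand behind those shifts? As computed, one set of structures, the saddle point and the minima on both sides as optimised at B3LYP-D3(BJ)/def2-SVP, gives a barrier in electronic energy above the separated molecules in the gas phase of 8.6 kcal/mol at B3LYP-D3(BJ)/def2-SVP, 11.5 kcal/mol at M06-2X/6-31G(d) and 13.6 kcal/mol at ωB97M-V/def2-TZVP.

And what separates the two sides of the reaction? The calculation arrives at a -53.9 kcal/mol reaction energy in electronic energy between the separate, relaxed molecules of the two sides at B3LYP-D3(BJ)/def2-SVP in the gas phase. A single point on the same structures yields a -59.1 kcal/mol reaction energy in electronic energy between the separate, relaxed molecules of the two sides at M06-2X/6-31G(d)//B3LYP-D3(BJ)/def2-SVP in the gas phase. The remaining level yields a -56.5 kcal/mol reaction energy in electronic energy between the separate, relaxed molecules of the two sides at ωB97M-V/def2-TZVP//B3LYP-D3(BJ)/def2-SVP in the gas phase.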